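`O=[C:1]=[CH:5]Cl.O=[C:3]=[CH:6]C(F)(F)F`

Bonds to make: C5-C3 forms and C1-C6 forms, two new carbon-carbon single bonds, each running from one molecule to the other. Inside the molecules, C5-C1 drops to a single bond and C6-C3 drops to a single bond. That is the whole list of changes. Neither molecule loses an atom, and every atom of both ends up in the one product.

Now the two molecules. The first is chloroketene, `O=[C:1]=[CH:5]Cl`. Its central carbon is C1, double-bonded to oxygen and to C5, and C5 carries one hydrogen and one chlorine. The second is trifluoromethylketene, `O=[C:3]=[CH:6]C(F)(F)F`. It has the same skeleton: the central carbon is C3, double-bonded to oxygen and to C6, and C6 carries one hydrogen and the trifluoromethyl group. So each molecule has one carbon bearing oxygen and one end carbon bearing the substituent, and each new bond joins the substituted end of one molecule to the central carbon of the other.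

The product is `O=[C:1]1[C@@H:5](Cl)[C:3](=O)[C@H:6]1C(F)(F)F`, a four-membered ring made only of carbon, running C1, C5, C3, C6 and back to C1. C1 and C3 keep their oxygens as ring carbonyl groups. These two carbons are not bonded to each other, and C5 and C6 stand between them in the ring. The chlorine stays on C5 along with its hydrogen, so it sits next to both carbonyl carbons. The trifluoromethyl group stays on C6 along with its hydrogen, and it has the same two carbonyl carbons as ring neighbours. C5 and C6 are both stereocentres as drawn, and the two substituents end up on ring atoms that are not bonded to each other.

A card of this reaction's class is counted over 40 reactions that we have computed ourselves, each with a path that joins its two ends; each is, as drawn, a [2+2] cycloaddition of two ketenes to a cyclobutane-1,3-dione; all of them pair two ketenes with at most one group each. At ωB97M-V/def2-TZVP//B3LYP-D3(BJ)/def2-SVP in the gas phase, all energies are electronic; a barrier counts from the separated molecules. Eight of ten barriers of the card lie between 8.6 kcal/mol and 20.6 kcal/mol; the median is 16.1 kcal/mol. The card's test on itself: each member is left out in turn and given the median of the others; the mean absolute error is 4.3 kcal/mol, and 25% of the estimates lie within two kcal/mol. For this reaction the estimate, the median of the other members, is 15.8 kcal/mol. The barrier from the calculation itself is 17.2 kcal/mol. This barrier lies inside the span in which eight of ten of the card's barriers lie. At 1.4 kcal/mol too low, the estimate's miss is smaller than the card's mean error of 4.3 kcal/mol. At the saddle point, for C5-C3 eight of ten of the card's reactions have 1.70 Å to 1.91 Å, the card estimates 1.75 Å, and the calculation gives 1.82 Å; for C1-C6 eight of ten of the card's reactions have 2.57 Å to 2.84 Å, the card estimates 2.71 Å, and the calculation gives 2.65 Å. The saddle point is early, judged by how far the bond changes have come.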